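`CCOC(=O)[C:9]1=[C:3](C(=O)OC)[CH2:1][O:2][C:7](=O)[CH2:8]1`

What does this ring with its two ester groups do in the step drawn, and how high is the barrier?

Let us start with what sits on the reacting atoms. The reactant holds a six-membered ring. Walk round it from C9, which carries an ethyl ester group. C9 shares the ring double bond with C3, which carries a methyl ester group. C1 is a methylene carbon, bonded to C3 on one side and to the ring oxygen O2 on the other. O2 is bonded to C7, the carbonyl carbon of the ring. C8 is a second methylene carbon, and it links C7 back to C9.

Here is the step as drawn: `CCOC(=O)[C:9]1=[C:3](C(=O)OC)[CH2:1][O:2][C:7](=O)[CH2:8]1>>CCOC(=O)[C:9]([C:3](C(=O)OC)=[CH2:1])=[CH2:8].O=[C:7]=[O:2]`.

As drawn, from left to right, this step is a retro-hetero-Diels-Alder loss of carbon dioxide from a 3,6-dihydro-2-pyranone to a diene.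

Read the two sides against each other. C8-C7 breaks and C1-O2 breaks, so C7 leaves with both its oxygens as carbon dioxide. What remains is an open chain of the four carbons C1, C3, C9 and C8, with the two ester groups still on C3 and C9. Along that chain C3-C1 rises to a double bond and C8-C9 rises to a double bond, while C9-C3 drops to a single bond. In the departing fragment O2-C7 rises to a double bond.

Before we turn to any number, let us ask what the structures alone might suggest. Here is how one forecaster thought it through. The forecaster reasoned that carbon dioxide would be a very poor dienophile, and that its extrusion should therefore be costly. It reasoned that the ring would give up the ester-type stabilization between O2 and C7, and that the gain would be only a mildly stabilized diene and a very stable linear product. The forecaster thought that the two ester groups would do little to help. The forecaster argued that C1-O2 would be intrinsically weaker than C8-C7. It argued that stretching C1-O2 should develop partial carboxylate character on O2, which the neighbouring carbonyl could accept. It argued that stretching C8-C7 would leave an acyl fragment with less stabilization. The forecaster concluded that C1-O2 would change before C8-C7, and that the path would run in one stage with no intermediate. The forecaster pictured both bonds as cleaved in part at the transition state, and it expected that transition state to be central.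

Now the calculation takes over. Energies are given in electronic energy at B3LYP-D3(BJ)/def2-SVP in the gas phase, unless something else is named, and a barrier is counted from the minimum at the reactant end of the path. For the bonds, bond orders are Wiberg bond orders in the IAO basis.

Where on the path does the transition state lie? The transition state comes at 53% of the stretch of the path in which the bonds change. On its position, the blind forecast that the transition state would be central holds: judged by how far the bond changes have come, the transition state is central.

Now look at the two ring bonds that must break, C8-C7 and C1-O2, close to the saddle. 51% into the stretch of the path in which the bonds change, the electronic energy at B3LYP-D3(BJ)/def2-SVP in the gas phase stands at 40.6 kcal/mol above the minimum at the reactant end of the path; C8-C7 is 1.82 Å long (bond order 0.56), C1-O2 is 2.12 Å long (0.32). At the transition state, C8-C7 is less advanced than C1-O2.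

How high is that climb? The calculation gives a barrier of 40.6 kcal/mol in electronic energy above the minimum at the reactant end of the path at B3LYP-D3(BJ)/def2-SVP in the gas phase. Beside it stands a barrier of 45.7 kcal/mol in electronic energy above the minimum at the reactant end of the path at ωB97M-V/def2-TZVP//B3LYP-D3(BJ)/def2-SVP in the gas phase. The blind forecast of 43.0 kcal/mol for the barrier in electronic energy above the minimum at the reactant end of the path at B3LYP-D3(BJ)/def2-SVP in the gas phase came out 2.4 kcal/mol too high.

Do the two bonds change together or one after the other? C1-O2 reaches half of its change at 42% of the stretch of the path in which the bonds change, and C8-C7 reaches half of its change at 57% of that stretch. On the sequence, the blind forecast that C1-O2 would change before C8-C7 along the path has the numbers leaning in its favour: they put C1-O2 ahead, though not by enough on every measure for a firm call.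

And how many stages does the path pass through? The forecast that the path would run in one stage holds: along the path the bonds change in one stage.

Now go past the saddle and look at the same pair of bonds once more. 73% into the stretch of the path in which the bonds change, the electronic energy at B3LYP-D3(BJ)/def2-SVP in the gas phase stands at 33.8 kcal/mol above the minimum at the reactant end of the path; C8-C7 is 2.08 Å long (bond order 0.25), C1-O2 is 2.27 Å long (0.10). The point at 73% of that stretch is not the path's end: its energy stands 38.3 kcal/mol above the minimum at the product end of the path. The step has a reaction energy in electronic energy between the minima at the two ends of the path at B3LYP-D3(BJ)/def2-SVP in the gas phase that comes to -4.5 kcal/mol.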